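The step is drawn as `C/[CH:1]=[CH:5]/[CH:8]=[CH:9]/COC[CH:6]=[CH2:3]>>C[C@H:1]1[CH2:3][C@H:6]2COC[C@H:9]2[CH:8]=[CH:5]1`. A methyl group sits on C1, and C1 is double-bonded to C5. C5 is joined to C8, and C8 is double-bonded to C9. C9 bears a methylene group that leads through the ether oxygen to a second methylene group, and this one sits on C6. C6 is double-bonded to the terminal methylene carbon C3, which carries no further group. The step drawn here, read from left to right, is an intramolecular Diels-Alder reaction. Two new bonds form, C9-C6 and C1-C3. In the same step C8-C5 rises to a double bond, and C9-C8, C5-C1 and C6-C3 each drop to a single bond. The drawn product holds a five-membered ring with the ether oxygen in it, fused to a six-membered ring of carbon atoms. The path followed here passes through a cis transition state.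

From these structures the forecaster reasoned that the path would run in one stage through a single pericyclic transition state. It thought that C9-C6 would close the small ether ring and that this closure would pull the two ends together. The forecaster argued that the methyl group on C1 would hold C1-C3 back, so that C9-C6 would change before C1-C3. It reasoned that the forming distances would lie between those of the reactant and those of the finished bonds, so that the transition state would be central. The forecaster assumed that the ether tether and the fused rings would add to the enthalpic price of the barrier, and it thought that the diene would not be strongly activated.

Now the path itself. For its energies, unless something else is named, barriers are counted from the minimum at the reactant end of the path and given in electronic energy, in the gas phase, at B3LYP-D3(BJ)/def2-SVP. The charges are IAO charges and the bond orders are of Wiberg's kind, in the IAO basis.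

Where does the transition state lie? 46% of the stretch of the path in which the bonds change lies before the transition state. The atoms to watch there are C9 with C6 and C1 with C3. In the calculation, 46% into the stretch of the path in which the bonds change, the electronic energy at B3LYP-D3(BJ)/def2-SVP in the gas phase stands at 17.6 kcal/mol above the minimum at the reactant end of the path; C9-C6 is 2.26 Å long (bond order 0.33), C1-C3 is 2.23 Å long (0.37). The blind forecast that the transition state would be central does not hold: the two forming bonds have made 35% of their change in bond order at the transition state, on average: by that measure (under 40% early, over 60% late) it is early; where it lies on the way, in per cent of the stretch, is another measure.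

Two barriers belong to this saddle point. One is a barrier that comes to 22.1 kcal/mol above the minimum at the reactant end of the path, in electronic energy at ωB97M-V/def2-TZVP//B3LYP-D3(BJ)/def2-SVP in the gas phase. The other is a barrier that comes to 17.6 kcal/mol above the minimum at the reactant end of the path, in electronic energy at B3LYP-D3(BJ)/def2-SVP in the gas phase. The blind forecast of 25.0 kcal/mol for the barrier in electronic energy above the minimum at the reactant end of the path at B3LYP-D3(BJ)/def2-SVP in the gas phase turned out 7.4 kcal/mol too high.

Do the forming bonds change together or one after the other? C9-C6 reaches half of its change at 56% of the stretch of the path in which the bonds change, and C1-C3 reaches half of its change at 53% of that stretch. At the transition state, C1-C3 and C9-C6 are about equally far along. The blind forecast that C9-C6 would change before C1-C3 along the path stays open: the calculation does not settle it. Turning to the course of the path as a whole, the forecast that the path would run in one stage holds: along the path the bonds change in one stage.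

Then C9-C6 and C1-C3 are the bonds to read again. The calculation has it that 97% into the stretch of the path in which the bonds change, the electronic energy at B3LYP-D3(BJ)/def2-SVP in the gas phase stands at 22.9 kcal/mol below the minimum at the reactant end of the path; C9-C6 is 1.71 Å long (bond order 0.91), C1-C3 is 1.67 Å long (0.94). The path goes on beyond the point at 97% of that stretch: the energy there is still 15.6 kcal/mol above the minimum at the product end of the path. The step as a whole comes out with a reaction energy that comes to -38.5 kcal/mol between the minima at the two ends of the path, in electronic energy at B3LYP-D3(BJ)/def2-SVP in the gas phase.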